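On the two carbons that react in this step sit a methyl group and a neighbouring carbonyl group at one end, and two hydroxyl groups and a hydrogen at the other: `C[C:3](C(=O)C[CH:5](O)O)=[O:1]>>C[C:3]1([OH:1])C(=O)C[C:5]1(O)O`. The steps of its class are taken from two public data sets and computed anew: those in which the same pattern of bonds between the same elements forms, breaks and changes in order.

The reactant is an open chain of five carbons with no charge. C3 is a ketone carbon: it carries the methyl group, a double bond to O1 and a bond to a second ketone carbon, so two carbonyl groups stand side by side. Beyond that second carbonyl carbon comes a methylene group, and the methylene carbon is joined to C5. C5 ends the chain. It carries two hydroxyl groups and the hydrogen H5.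

C5 and C3 lie three bonds apart along the chain, and in this step they become bonded to each other. C5-C3 forms. C5-H5 breaks, and H5 moves across to O1, where O1-H5 forms. C3-O1 drops to a single bond. All of this happens in the same step, with the second carbonyl group and the methylene group keeping the bonds they have as drawn. At the saddle point C3, O1, H5 and C5 make up a ring of four atoms.

The product holds a new ring of four carbons, closed by the new carbon-carbon bond, with the carbonyl group kept as part of it. C3 now bears the methyl group and a hydroxyl group, and C5 bears its two hydroxyl groups and has lost its hydrogen.

Counted from the minimum at the reactant end of the path: electronic energies, gas phase, geometries from B3LYP-D3(BJ)/def2-SVP throughout. Between B3LYP/def2-SVP and B3LYP-D3(BJ)/def2-SVP this step's barrier moves by -0.9 kcal/mol: from 93.1 kcal/mol to 92.2 kcal/mol. That move has a median of -0.5 kcal/mol in its class (95 steps computed alike) and runs from -1.4 kcal/mol to 0.0 kcal/mol in eight of ten: this step lies inside that span. The class's median move, -0.5 kcal/mol, is small: what counts on a next step of this class computed alike is the allowance: the barrier at B3LYP/def2-SVP with the median added came within 0.9 kcal/mol of the barrier at B3LYP-D3(BJ)/def2-SVP in eight of ten or more of these steps. For this step too the sum came within the allowance: 92.6 kcal/mol, 0.4 kcal/mol from its barrier at B3LYP-D3(BJ)/def2-SVP; with nothing added the two barriers lie 0.9 kcal/mol apart; this step is one of the 95 steps counted.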